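`N#CC1CC[C:1](=[O+:8][O-:3])CC1`

One bond has to be made, C1-O3, and none has to be broken, as the reaction as drawn shows: `N#CC1CC[C:1](=[O+:8][O-:3])CC1>>N#CC1CC[C:1]2(CC1)[O:8][O:3]2`. C1-O8 drops to a single bond. In the reactant, C1 is a member of a six-membered carbocycle, and the ring carbon opposite it carries the cyano group. C1 has two methylene neighbours in the ring, and both stay bonded to it on each side of the arrow. It is doubly bonded to O8, which bears the formal positive charge. O8 is singly bonded to O3, which bears the formal negative charge and has no other neighbour. On the product side, C1 is bonded to both oxygens, the oxygen-oxygen bond is still in place, and the formal charges are gone. C1 thus goes from three neighbours to four, and O3 from one neighbour to two. The product holds two rings, one of six atoms and one of three, which share a single spiro carbon. As drawn, from left to right, this step is a closure of a carbonyl oxide to a dioxirane.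

In what follows, here the level is B3LYP-D3(BJ)/def2-SVP in the gas phase, energies are told in electronic energy and a barrier is measured from the minimum at the reactant end of the path, save where something else is named. Throughout, the bond orders are of Wiberg's kind, in the IAO basis. In the calculation, the path has a single stage.

Where does the transition state lie? The transition state comes at 7% of the stretch of the path in which the bonds change. How far has the forming bond come at that saddle point, and how is the saddle point to be classed? Early or late is judged here by the bond order: the forming bond has come 12% of its way at the transition state (early under 40%, late over 60%), which makes it early; the place on the way, in per cent of the stretch, is a second measure. How high is the transition state? The calculation finds a barrier that comes to 22.2 kcal/mol in electronic energy above the minimum at the reactant end of the path at B3LYP-D3(BJ)/def2-SVP in the gas phase. With the energy taken at a second level, the optimised structures give a barrier that comes to 19.3 kcal/mol in electronic energy above the minimum at the reactant end of the path at ωB97M-V/def2-TZVP//B3LYP-D3(BJ)/def2-SVP in the gas phase.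

The path can now be followed along the two atoms C1 and O3. 7% into the stretch of the path in which the bonds change, the electronic energy at B3LYP-D3(BJ)/def2-SVP in the gas phase stands at 22.2 kcal/mol above the minimum at the reactant end of the path; C1-O3 is 1.99 Å long (bond order 0.39). At what point does C1-O3 reach the middle of its change? C1-O3 reaches half of its change at 38% of the stretch of the path in which the bonds change. The atoms to read again are C1 and O3. 95% into the stretch of the path in which the bonds change, the electronic energy at B3LYP-D3(BJ)/def2-SVP in the gas phase stands at 8.3 kcal/mol below the minimum at the reactant end of the path; C1-O3 is 1.48 Å long (bond order 0.89). At 95% of that stretch the path is not yet at its end: the energy there lies 13.4 kcal/mol above the minimum at the product end of the path. The step has a reaction energy of -21.7 kcal/mol in electronic energy between the minima at the two ends of the path at B3LYP-D3(BJ)/def2-SVP in the gas phase.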